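`N#[C:1][C@:9]1([c:10]2[cH:7]cccc2)[CH2:8][CH2:4][C@@H:2]([CH2:6][CH2:5]1)[N:3](C(c1ccc([C@@](O)(C)C(F)(F)F)cc1)=O)C1CC1`

A cyclopropyl amide sits on one side of the ring, with its nitrogen N3 bonded to C2, while C9 on the opposite side carries a nitrile through C1 and a phenyl ring through C10. The full structure is `N#[C:1][C@:9]1([c:10]2[cH:7]cccc2)[CH2:8][CH2:4][C@@H:2]([CH2:6][CH2:5]1)[N:3](C(c1ccc([C@@](O)(C)C(F)(F)F)cc1)=O)C1CC1`, and its amide carbonyl leads to a second benzene ring bearing a trifluoromethyl carbinol. The moving part is the ring C2-C4-C8-C9-C5-C6. The step is a cyclohexane ring moving out of its chair. The chair is the one in which N3 on C2 is equatorial, C1 on C9 is axial and C10 on C9 is equatorial. OrbMol v2 (a neural network potential) gave geometries and energies.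

The forecaster began from bare cyclohexane, which climbs through a half-chair-like crest and settles in a twist-boat, and asked how far the substituents would shift those values. N3 and C10 lay across the ring from each other, and the twist-boat could keep both pointing outward, with the amide plane and the phenyl ring free to rotate a little, so no severe new clash seemed likely. The slim, linear nitrile imposed little strain in the chair and had little to gain or lose on twisting. The quaternary C9 added some crowding, part of which twisting would relieve, while eclipsing at the crest would cost slightly more than with hydrogens; these effects were judged roughly to cancel. Relief around C2, where the tertiary amide pressed on neighbouring ring hydrogens, might slightly stabilise the end state. The remote carbinol and trifluoromethyl groups were treated as spectators. The forecaster therefore committed to a barrier and an end state both about those of the parent ring.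

The ring begins as a chair and finishes as a twist-boat. The total pucker of the ring is 0.59 Å in the chair, 0.62 Å at the top and 0.78 Å in the twist-boat. A turn about C9-C10 comes with the motion. The potential imitates ωB97M-V/def2-TZVPD. The path was then followed from start to end. The scale is gas-phase electronic energy, from the first minimum. The path crosses a saddle point 11.5 kcal/mol above the start. The path began from one initial conformer. Set against the forecast, for the barrier the guess stood at 10.5 kcal/mol, 1.0 kcal/mol too low. The second minimum sits 6.9 kcal/mol above the first, and the twist-boat stands behind a return barrier of 4.6 kcal/mol. The guess for the end minus the start, 5.3 kcal/mol, lay 1.6 kcal/mol too low. Whether this chair is the lower of the two was not computed. This is the first leg of a ring inversion; the way on to the other chair was not computed.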